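The forecaster could see the structures, the bonds that change, the level, the medium and what was asked, and it could see no number of the calculation. The reaction as drawn is `CO[c:5]1[cH:7][cH:6]oc(=O)[cH:2]1.C[C:3]#[C:4]C=O>>CO[C:5]1=[CH:7][C@H:6]2OC(=O)[C@@H:2]1[C:3](C)=[C:4]2C=O`. As drawn, from left to right, this step is a Diels-Alder reaction of a 2-pyrone with an alkyne. Partner A is `CO[c:5]1[cH:7][cH:6]oc(=O)[cH:2]1`, which bears C2, C5, C6 and C7, and partner B is `C[C:3]#[C:4]C=O`, which bears C3 and C4. In partner A, C5 bears the methoxy group and is joined to C2 and C7. C7 is joined to C6, C6 is joined to the ring oxygen, and C2 is joined to the lactone carbonyl carbon. In partner B, C3 bears the methyl group and C4 bears the aldehyde group. Two bonds form, C2-C3 and C6-C4. In the drawn product, C2-C5 and C7-C6 are single bonds and C5-C7 is a double bond. C3-C4, a triple bond in partner B, is a double bond in the product.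

The forecaster reasoned that the pyrone ring would act as the diene, with C2 and C6 as its ends. It reasoned that the methoxy group on C5 would push electron density onto C2 and make that atom the nucleophilic end. It thought that the lactone carbonyl next to C2 would not cancel this push. The forecaster argued that the aldehyde group would withdraw density from C4 and make C3 the electrophilic site. The forecaster concluded that the pairing of C2 with C3 would match these two ends. It expected C2-C3 to be fairly advanced at the transition state, and it expected C6-C4 to remain clearly longer. For the barrier, the ring should have to give up its delocalized lactone-type stabilization, and an alkyne would be a somewhat reluctant partner. The forecaster assumed that the methoxy and aldehyde groups would narrow the gap and add charge-transfer stabilization. The forecaster guessed a barrier from the balance of these costs and gains. The forecaster concluded that a partly deformed ring with one advanced bond and one long bond would put the transition state at a central position on the path.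

The optimised saddle point has a C2-C3 distance of 2.08 Å at the transition state. The forecast of 2.08 Å for C2-C3 was exactly right, which counts as a hit. The same structure has a C6-C4 distance of 2.33 Å. The forecast of 2.50 Å for C6-C4 was 0.17 Å too long. The path ends with a C2-C3 distance of 1.53 Å at the product end of the path and a C6-C4 distance of 1.52 Å. The vibrational analysis of the saddle point gives a single imaginary frequency of 444i cm-1. Of the stretching of the two forming bonds in the imaginary mode, C2-C3 makes up 60%, and of the stretching of the two forming bonds in the imaginary mode, C6-C4 makes up 40%.

How far have the bonds come at this point? Bond orders are Wiberg bond orders in the IAO basis and charges are IAO charges, at B3LYP-D3(BJ)/def2-SVP. The two new bonds appear with a C2-C3 bond order of 0.42 at the transition state and a C6-C4 bond order of 0.27. Within the pyrone ring, the calculation has a C5-C7 bond order of 1.37, a C2-C5 bond order of 1.25 and a C7-C6 bond order of 1.40. The alkyne unit of partner B has a C3-C4 bond order of 2.29. C2-C3 stands at 42% of its change in bond order, and C6-C4 stands at 28% of its change in bond order. On average the two forming bonds stand at 35% of their change in bond order. The blind forecast that the transition state would be central does not hold: this is an early transition state. Along the path the bonds change in one stage.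

How much charge passes between the two molecules? Partner A has given up 0.14 e of charge at the transition state, and partner B has taken up 0.14 e of charge at the transition state. On the reacting atoms of partner A, the path starts with -0.29 e on C2 at the reactant end of the path and reaches -0.22 e on C2 at the transition state. The other end of the diene unit shows 0.11 e on C6 at the reactant end of the path, then 0.12 e on C6 at the transition state. The methyl-bearing carbon of partner B shows 0.06 e on C3 at the reactant end of the path, then 0.01 e on C3 at the transition state. The aldehyde-bearing carbon shows -0.13 e on C4 at the reactant end of the path, then -0.13 e on C4 at the transition state.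

The energies come last, and energies are given in electronic energy at ωB97M-V/def2-TZVP//B3LYP-D3(BJ)/def2-SVP in the gas phase, unless something else is named, and a barrier is counted from the separated molecules. Across the whole step, the calculation has a -40.5 kcal/mol reaction energy in electronic energy between the separate, relaxed molecules of the two sides at ωB97M-V/def2-TZVP//B3LYP-D3(BJ)/def2-SVP in the gas phase. What does a continuum around the molecules do to the climb? Going from the gas phase to a conductor-like polarizable continuum model of toluene at B3LYP-D3(BJ)/def2-SVP, in electronic energy, moves the barrier, counted from the separated molecules, by 0.6 kcal/mol, which counts as about the same. Going from the gas phase to a conductor-like polarizable continuum model of acetonitrile at B3LYP-D3(BJ)/def2-SVP, in electronic energy, raises the barrier, counted from the separated molecules, by 1.2 kcal/mol. In the calculation, on the geometries optimised at B3LYP-D3(BJ)/def2-SVP, the saddle point's and those of the minima on both sides, the barrier in electronic energy above the separated molecules in the gas phase comes to 19.2 kcal/mol at B3LYP-D3(BJ)/def2-SVP, 18.6 kcal/mol at B3LYP-D3(BJ)/6-31G(d), 24.4 kcal/mol at ωB97X-D/6-311+G(d,p), 26.1 kcal/mol at ωB97X-D/def2-TZVP and 23.9 kcal/mol at ωB97M-V/def2-TZVP. The blind forecast of 21.0 kcal/mol for the barrier in electronic energy above the separated molecules at ωB97M-V/def2-TZVP//B3LYP-D3(BJ)/def2-SVP in the gas phase was 2.9 kcal/mol too low.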